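In the furan `Cl[c:5]1[cH:3][cH:4][cH:9]o1` the chlorine sits on C5, beside the ring oxygen, while C9, on the other side of that oxygen, carries only a hydrogen. In the alkene `[CH2:1]=[CH:2]C(=O)NC` the methylamide carbonyl group hangs on C2, and C1 is an unsubstituted methylene end. The product `CNC(=O)[C@H:2]1[CH2:1][C@@H:9]2[CH:4]=[CH:3][C@@:5]1(Cl)O2` shows what has to happen. C5-C2 forms and C9-C1 forms. C3-C4 rises to a double bond, and C2-C1, C5-C3 and C4-C9 drop to single bonds. The ring oxygen remains as a bridge between C5 and C9. At the transition state the reacting atoms form a ring of six atoms, in the exo arrangement, with the amide s-cis.

The forecaster reasoned that the furan would give up part of its ring stabilisation during the addition, which should make the step both slower and less energy-releasing than with an open-chain diene. It reasoned that the secondary amide would pull on the alkene only mildly, so that the barrier should stay high. The forecaster thought that the chlorinated bridgehead at C5 would be an awkward place for a new bond and that the oxygen-bridged bicycle would cost energy. On the product side it expected only a limited release of energy.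

A convention is needed before any energy is quoted: what follows is electronic energy at ωB97M-V/def2-TZVP on geometries from B3LYP-D3(BJ)/def2-SVP in the gas phase wherever nothing else is named, with each barrier counted from the separated molecules. For the saddle point the calculation gives a barrier in electronic energy above the separated molecules at ωB97M-V/def2-TZVP//B3LYP-D3(BJ)/def2-SVP in the gas phase that comes to 19.3 kcal/mol. On the height of the climb, the blind forecast of 22.0 kcal/mol for the barrier in electronic energy above the separated molecules at ωB97M-V/def2-TZVP//B3LYP-D3(BJ)/def2-SVP in the gas phase lies 2.7 kcal/mol over the calculated value. The product side comes out with a reaction energy of -18.8 kcal/mol in electronic energy between the separate, relaxed molecules of the two sides at ωB97M-V/def2-TZVP//B3LYP-D3(BJ)/def2-SVP in the gas phase. The blind forecast of -13.0 kcal/mol for the reaction energy in electronic energy between the separate, relaxed molecules of the two sides at ωB97M-V/def2-TZVP//B3LYP-D3(BJ)/def2-SVP in the gas phase lies 5.8 kcal/mol over the calculated value.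

The same saddle point can also be counted from another zero. The two partners form a complex on their way to the saddle point, and from there one finds a barrier in electronic energy above the complex of the two partners at ωB97M-V/def2-TZVP//B3LYP-D3(BJ)/def2-SVP in the gas phase that comes to 25.1 kcal/mol. At the level of the geometries, counted from the complex of the two partners the barrier in electronic energy at B3LYP-D3(BJ)/def2-SVP in the gas phase is 8.4 kcal/mol higher than counted from the separated molecules. One caution: in a basis of this size each partner borrows the other's basis functions once the two are close, which lowers the complex and the transition state by a few kcal/mol against the separated molecules (basis-set superposition).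

Next the level is varied on fixed geometries: the barrier in electronic energy above the separated molecules in the gas phase, always with the saddle point and the minima on both sides as optimised at B3LYP-D3(BJ)/def2-SVP, comes to 14.9 kcal/mol at B3LYP-D3(BJ)/def2-SVP, 18.0 kcal/mol at ωB97X-D/def2-SVP, 22.1 kcal/mol at ωB97X-D/def2-TZVP and 19.3 kcal/mol at ωB97M-V/def2-TZVP. Against the geometry's own level, in electronic energy in the gas phase, the change from B3LYP-D3(BJ)/def2-SVP to ωB97X-D/def2-SVP//B3LYP-D3(BJ)/def2-SVP raises the barrier, counted from the separated molecules, by 3.2 kcal/mol. With the triple-zeta basis, in electronic energy in the gas phase, the change from B3LYP-D3(BJ)/def2-SVP to ωB97X-D/def2-TZVP//B3LYP-D3(BJ)/def2-SVP raises the barrier, counted from the separated molecules, by 7.2 kcal/mol.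

The medium comes last. For acetonitrile, going from the gas phase to the SMD (solvation model based on density) continuum model of acetonitrile at B3LYP-D3(BJ)/def2-SVP, in electronic energy, moves the barrier, counted from the separated molecules, by 0.6 kcal/mol, which counts as about the same. For toluene, going from the gas phase to the SMD (solvation model based on density) continuum model of toluene at B3LYP-D3(BJ)/def2-SVP, in electronic energy, moves the barrier, counted from the separated molecules, by 0.0 kcal/mol, which counts as about the same.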